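In `C[C:3](=[O:1])/[CH:9]=[CH:5]/Cl.C[C:4](C)=[CH:8]c1ccco1>>C[C:3]1=[CH:9][C@H:5](Cl)[C@@H:8](c2ccco2)[C:4](C)(C)[O:1]1`, the ketone carries a methyl group on C3 and a chlorine on C5, at the end of the C5-C9 double bond. The other molecule carries two methyl groups on C4 and a furan ring on C8.

As drawn, from left to right, this step is a hetero-Diels-Alder reaction of a heterodiene with an alkene.

The drawn product holds a new ring of six atoms: O1, C3, C9, C5, C8 and C4. Two bonds form, C5-C8 and O1-C4. C3-O1 drops to a single bond, C9-C3 rises to a double bond, and C5-C9 and C8-C4 each drop to a single bond. O1 now stands on C4, which keeps its two methyl groups, while C5 keeps its chlorine and C8 keeps the furan ring. At the saddle point the reacting atoms form a ring of six atoms, and the shape is exo.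

The saddle point and the minima on both sides were optimised at B3LYP-D3(BJ)/def2-SVP. The two remaining levels, B3LYP-D3(BJ)/def2-TZVP and B3LYP/6-31G(d), are single points on those structures. How high does the saddle point lie above the two separated molecules? How far does that number differ from level to level?

Unless something else is named, an energy here is an electronic energy at B3LYP-D3(BJ)/def2-SVP in the gas phase and a barrier is counted from the separated molecules. The saddle point of this step carries a barrier that comes to 17.7 kcal/mol in electronic energy above the separated molecules at B3LYP-D3(BJ)/def2-SVP in the gas phase. A change of basis set alone leads to a barrier that comes to 22.4 kcal/mol in electronic energy above the separated molecules at B3LYP-D3(BJ)/def2-TZVP//B3LYP-D3(BJ)/def2-SVP in the gas phase. The remaining single point brings a barrier that comes to 30.0 kcal/mol in electronic energy above the separated molecules at B3LYP/6-31G(d)//B3LYP-D3(BJ)/def2-SVP in the gas phase.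

Now the step as a whole, from the two molecules to the ring. The optimised structures give a reaction energy of -29.1 kcal/mol in electronic energy between the separate, relaxed molecules of the two sides at B3LYP-D3(BJ)/def2-SVP in the gas phase. The change of basis set alone leads to a reaction energy of -22.3 kcal/mol in electronic energy between the separate, relaxed molecules of the two sides at B3LYP-D3(BJ)/def2-TZVP//B3LYP-D3(BJ)/def2-SVP in the gas phase. The remaining single point brings a reaction energy of -17.9 kcal/mol in electronic energy between the separate, relaxed molecules of the two sides at B3LYP/6-31G(d)//B3LYP-D3(BJ)/def2-SVP in the gas phase.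

How far apart do the barriers stand, counted against the level of the optimisation? Going from B3LYP-D3(BJ)/def2-SVP to B3LYP-D3(BJ)/def2-TZVP//B3LYP-D3(BJ)/def2-SVP, in electronic energy in the gas phase, raises the barrier, counted from the separated molecules, by 4.7 kcal/mol. For the remaining single point, going from B3LYP-D3(BJ)/def2-SVP to B3LYP/6-31G(d)//B3LYP-D3(BJ)/def2-SVP, in electronic energy in the gas phase, raises the barrier, counted from the separated molecules, by 12.3 kcal/mol. Outside that comparison, ωB97M-V/def2-TZVP, which benchmarks usually find more accurate, gives this step a barrier of 23.3 kcal/mol and a reaction energy of -32.5 kcal/mol on the same geometries.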